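`C[CH:4](C)[NH:9][C:2](N)(N)[CH3:8]`

Notes to self on this one. C2 carries two amino groups and the methyl group C8, and its fourth bond goes to N9. N9 has one hydrogen of its own and links C2 to C4. C4 is the methine carbon of an isopropyl group: it bears two methyl groups, H4 and N9. The reactant, `C[CH:4](C)[NH:9][C:2]([CH3:8])(N)N`, is one neutral open-chain molecule with three nitrogens, two of them the amino groups on C2 and the third the bridging N9. It has no ring. With labels on the reacting atoms, the step is `C[CH:4](C)[NH:9][C:2](N)(N)[CH3:8]>>C[C:4](C)=[NH+:9][C-:2](N)N.[CH4:8]`. Steps of two public data sets, computed anew, with the same pattern of forming, breaking and order-changing bonds between the same elements make up its class.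

One molecule goes in and two come out. Two bonds break and one forms, all in the same step. C2-C8 breaks, and C2 loses its methyl group. C4-H4 breaks, and C4 loses its hydrogen. C8-H4 forms, and this joins the departing methyl group to the hydrogen from the isopropyl group, giving methane, `C`. Neither of the two hydrogen-bearing methyl groups on C4 takes part, and neither do the amino groups on C2: each stays where it was drawn. C2-N9 is drawn single on both sides of the arrow.

The other product, `C[C:4](C)=[NH+:9][C-:2](N)N`, is neutral overall but carries two formal charges. New in it is a double bond from C4 to N9. N9 keeps its hydrogen and now bears the plus charge. C2 has three neighbours left, the two amino groups and N9, and bears the minus charge.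

Gas phase, electronic energies, barriers from the minimum at the reactant end of the path; the geometries come from B3LYP-D3(BJ)/def2-SVP. From M06-2X/def2-TZVP to ωB97M-V/def2-TZVP this step's barrier goes from 79.6 kcal/mol to 79.6 kcal/mol: by 0.0 kcal/mol. The 79 steps of its class computed alike show +0.4 kcal/mol in the median for that change, eight of ten between -0.1 kcal/mol and +0.8 kcal/mol: this step lies inside that span. The class's median move, +0.4 kcal/mol, is small: what counts on a next step of this class computed alike is the allowance: the barrier at M06-2X/def2-TZVP with the median added came within 0.5 kcal/mol of the barrier at ωB97M-V/def2-TZVP in eight of ten or more of these steps. This step's own sum, 80.0 kcal/mol, misses its barrier at ωB97M-V/def2-TZVP by 0.4 kcal/mol: within the allowance; with nothing added the two barriers lie 0.0 kcal/mol apart; this step is one of the 79 steps counted.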